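The frontier orbital energies of the two partners open the reading of this step, `COC[C:7]#[N+:8][S-:6].CC/[CH:4]=[N:1]/C>>CC[C@@H:4]1[S:6][N:8]=[C:7](COC)[N:1]1C`. Partner A is `COC[C:7]#[N+:8][S-:6]`, which bears S6, C7 and N8, and partner B is `CC/[CH:4]=[N:1]/C`, which bears N1 and C4. Partner A offers the HOMO of partner A at -5.9 eV at B3LYP-D3(BJ)/def2-SVP and the LUMO of partner A at -0.8 eV at B3LYP-D3(BJ)/def2-SVP. Partner B offers the HOMO of partner B at -6.7 eV at B3LYP-D3(BJ)/def2-SVP and the LUMO of partner B at 0.0 eV at B3LYP-D3(BJ)/def2-SVP. Which partner gives electrons to the other as the new bonds take shape? Pairing each occupied orbital with the empty orbital across the way, the gap from the HOMO of partner A to the LUMO of partner B at B3LYP-D3(BJ)/def2-SVP, 5.9 eV, and the gap from the HOMO of partner B to the LUMO of partner A at B3LYP-D3(BJ)/def2-SVP, 5.9 eV, are about the same. The step drawn here, read from left to right, is a 1,3-dipolar cycloaddition of a nitrile sulfide to an imine.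

The drawn structures set out the work to be done. In partner A, the terminal sulfur S6 carries the formal negative charge, the central nitrogen N8 carries the formal positive charge, and C7 bears the methoxymethyl group. In partner B, C4 bears the ethyl group and a hydrogen, while N1 bears the methyl group. Two bonds form, C7-N1 and S6-C4, and they close a five-membered ring in the product. N1-C4 drops to a single bond. C7-N8 is drawn triple in partner A and double in the product. Do the two new bonds grow in step, and how far has each come at the saddle point?

The bond orders are of Wiberg's kind, in the IAO basis and the charges are IAO charges, at B3LYP-D3(BJ)/def2-SVP. The optimised saddle point has 2.01 Å for C7-N1 and 3.09 Å for S6-C4 at the transition state. The same bonds end with C7-N1 measuring 1.39 Å at the product end of the path and S6-C4 measuring 1.86 Å. In terms of electron sharing, the bond order of C7-N1 at the transition state, 0.33, is larger than that of S6-C4, 0.13. C7-N1 has made 29% of its change in bond order at the transition state, and S6-C4 has made 13% of its change in bond order. At the transition state, S6-C4 is less advanced than C7-N1. The two multiple bonds stand at a C7-N8 bond order of 2.17 at the transition state and an N1-C4 bond order of 1.75. On average the two forming bonds stand at 21% of their change in bond order, and this is an early transition state.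

The question of electron flow now has its answer in the charges: partner B has given up 0.14 e of charge at the transition state, and partner A has taken up 0.14 e of charge at the transition state. The nitrogen N1 carries -0.29 e on N1 at the reactant end of the path, beside -0.21 e on N1 at the transition state.

Energies come next. The setting, unless another is named: electronic energy with zero-point energy, ωB97M-V/def2-TZVP//B3LYP-D3(BJ)/def2-SVP, the gas phase, with a barrier measured from the complex of the two partners. What does it cost to bend each partner into its shape at the saddle point? In the calculation, the electronic distortion energy of partner A at B3LYP-D3(BJ)/def2-SVP in the gas phase, 13.8 kcal/mol, is larger than that of partner B, 3.8 kcal/mol. Against this cost stands an electronic interaction energy of -19.9 kcal/mol between the two distorted partners at the transition state at B3LYP-D3(BJ)/def2-SVP in the gas phase.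

How high is the climb to the saddle point? The calculation gives a barrier of 9.9 kcal/mol in electronic energy with zero-point energy above the complex of the two partners at ωB97M-V/def2-TZVP//B3LYP-D3(BJ)/def2-SVP in the gas phase. Where does the step end? The ring closure ends the path with a reaction energy that comes to -38.1 kcal/mol in electronic energy with zero-point energy between the minima at the two ends of the path at ωB97M-V/def2-TZVP//B3LYP-D3(BJ)/def2-SVP in the gas phase.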